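For the step `O=[CH:2][CH:3](O)[CH2:9][NH2:5]>>O[CH:3]=[CH2:9].O=[CH:2][NH2:5]`, how high is the barrier, and how far does the number differ from one level of theory to another?

One bond has to be made and two have to be broken: N5-C2 forms, C3-C2 breaks and C9-N5 breaks, and in the same step C3-C9 rises to a double bond. Read off the drawn structures, the amino nitrogen N5 leaves C9 and ends on the formyl carbon C2, which has parted from C3. C3 keeps its hydroxyl group, and C2 keeps its oxygen. The reacting atoms C2, C3, C9 and N5 form a ring of four atoms at the saddle point.

The saddle point and the minima on both sides were optimised at B3LYP-D3(BJ)/def2-SVP in the gas phase; B3LYP/def2-SVP and M06-2X/def2-TZVP are single points on those geometries. Two questions are open. What does each of the other levels do to the barrier? And what barrier stands at each level?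

Energies are given in electronic energy at B3LYP-D3(BJ)/def2-SVP in the gas phase, unless something else is named, and a barrier is counted from the minimum at the reactant end of the path. Take B3LYP/def2-SVP next, with the basis set of the geometry's own level. Set against B3LYP-D3(BJ)/def2-SVP, B3LYP/def2-SVP//B3LYP-D3(BJ)/def2-SVP moves the barrier, counted from the minimum at the reactant end of the path, by 0.4 kcal/mol, which counts as about the same, both in electronic energy in the gas phase. Then comes M06-2X/def2-TZVP, which carries another functional and another basis set. Set against B3LYP-D3(BJ)/def2-SVP, M06-2X/def2-TZVP//B3LYP-D3(BJ)/def2-SVP raises the barrier, counted from the minimum at the reactant end of the path, by 4.4 kcal/mol, both in electronic energy in the gas phase.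

Now for the barriers themselves, starting from the geometry's own level and keeping the same order of levels. The barrier in electronic energy above the minimum at the reactant end of the path in the gas phase, always with the saddle point and the minima on both sides as optimised at B3LYP-D3(BJ)/def2-SVP, comes to 58.3 kcal/mol at B3LYP-D3(BJ)/def2-SVP, 58.6 kcal/mol at B3LYP/def2-SVP and 62.6 kcal/mol at M06-2X/def2-TZVP.

What remains is the other end of the path. How far does its minimum lie from the reactant minimum at each level? The calculation finds a reaction energy in electronic energy between the minima at the two ends of the path at B3LYP-D3(BJ)/def2-SVP in the gas phase that comes to -9.6 kcal/mol. Next comes a reaction energy in electronic energy between the minima at the two ends of the path at B3LYP/def2-SVP//B3LYP-D3(BJ)/def2-SVP in the gas phase that comes to -11.5 kcal/mol. The third entry is a reaction energy in electronic energy between the minima at the two ends of the path at M06-2X/def2-TZVP//B3LYP-D3(BJ)/def2-SVP in the gas phase that comes to -4.6 kcal/mol.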